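Student: When my nitrone with the ester arm meets the cyano compound, which bonds change, and how does the path run?

Tutor: Let us read the drawings slowly, atom by atom. The nitrone is `COC(=O)C[N+:9](=[CH2:8])[O-:5]`. C8 is a methylene end: it carries only its two hydrogens and is double-bonded to N9. N9 bears the formal positive charge and also a methylene group that leads on to the ester group. O5 sits on N9 and bears the formal negative charge. So C8 and O5 are the two outer atoms of the chain of C8, N9 and O5.

The partner is `CCC[C:3]#[N:2]`. Here C3 carries a propyl chain and is triple-bonded to N2, and N2 carries nothing else. These two atoms are the ends of the triple bond.

The drawn product is `CCC[C:3]1=[N:2][CH2:8][N:9](CC(=O)OC)[O:5]1`, with a five-membered ring. In it N2 is bonded to C3 and to C8, O5 is bonded to C3 and to N9, and N9 keeps the ester arm. C3 keeps its propyl chain. The formal charges on N9 and O5 are gone.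

The step drawn here, read from left to right, is a 1,3-dipolar cycloaddition of a nitrone to a cyano group.

Reading across the arrow, two new bonds must form, C8-N2 and O5-C3, and they close the ring. C8-N9 drops to a single bond. N2-C3 is drawn triple on the left and double on the right.

Now we can walk along the path. Unless the sentence names something else, read every energy as electronic energy at B3LYP-D3(BJ)/def2-SVP in the gas phase and every barrier as measured from the complex of the two partners. Bond orders are Wiberg bond orders in the IAO basis and charges are IAO charges.

Where does the transition state lie? The transition state is reached at 52% of the stretch of the path in which the bonds change. Look there at the two new contacts, C8-N2 and O5-C3: 52% into the stretch of the path in which the bonds change, the electronic energy at B3LYP-D3(BJ)/def2-SVP in the gas phase stands at 17.2 kcal/mol above the complex of the two partners; C8-N2 is 2.05 Å long (bond order 0.39), O5-C3 is 1.92 Å long (0.40).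

How high is this saddle point? The calculation gives a barrier of 17.2 kcal/mol above the complex of the two partners, in electronic energy at B3LYP-D3(BJ)/def2-SVP in the gas phase, and beside it stands a barrier of 18.8 kcal/mol above the complex of the two partners, in electronic energy at ωB97M-V/def2-TZVP//B3LYP-D3(BJ)/def2-SVP in the gas phase.

How far have the two forming bonds come at this saddle point? The two forming bonds have made 38% of their change in bond order at the transition state, on average: by that measure (under 40% early, over 60% late) it is early; where it lies on the way, in per cent of the stretch, is another measure.

Do C8-N2 and O5-C3 change together or one after the other? Along the path C8-N2 and O5-C3 change together. At the transition state, C8-N2 and O5-C3 are about equally far along. C8-N2 has made half of its change by 60% of the stretch of the path in which the bonds change, and O5-C3 has made half of its change by 62% of that stretch. Along the path the bonds change in one stage.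

Then look again at C8-N2 and O5-C3: 96% into the stretch of the path in which the bonds change, the electronic energy at B3LYP-D3(BJ)/def2-SVP in the gas phase stands at 11.7 kcal/mol below the complex of the two partners; C8-N2 is 1.55 Å long (bond order 0.94), O5-C3 is 1.46 Å long (0.94).

The path goes on beyond the point at 96% of that stretch: the energy there is still 7.9 kcal/mol above the minimum at the product end of the path. The calculation finds a -19.6 kcal/mol reaction energy between the minima at the two ends of the path, in electronic energy at B3LYP-D3(BJ)/def2-SVP in the gas phase.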